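How do I read this step from its structures, and what separates its two sides?

Begin with the groups on the reacting atoms in `c1ccc([N+:1](=[CH2:8])[O-:9])cc1.C1CC[C:7](=[S:2])C1>>c1ccc([N:1]2[CH2:8][S:2][C:7]3(CCCC3)[O:9]2)cc1`: a phenyl ring sits on N1, and C8 is a methylene end with two hydrogens. The step drawn here, read from left to right, is a 1,3-dipolar cycloaddition of a nitrone to a thiocarbonyl group.

Two molecules stand on the left. In the nitrone, N1 has a formal positive charge, O9 has a formal negative charge, and C8 is doubly bonded to N1. The other molecule is a ring of five carbons; C7 is one of its members, and S2 stands outside that ring, doubly bonded to C7. C7 carries no hydrogen.

One molecule stands on the right, and it has no formal charges. Two bonds form: C8-S2, from the methylene end to sulfur, and O9-C7, from oxygen to the thiocarbonyl carbon. The drawing shows no bond lost outright. C8-N1 drops to a single bond, and S2-C7 drops to a single bond. The new ring has five atoms: N1, C8, S2, C7 and O9. C7 now carries both S2 and O9, and C8 stands between N1 and S2. C7 is a spiro centre, shared by the new ring and the ring of five carbons.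

Throughout this class two molecules become one; each reaction energy is the difference between the separate, relaxed molecules of the two sides: what the product side has, less what the reactant side has; the geometries, the harmonic frequencies and the energies all come from one level, B3LYP-D3(BJ)/def2-SVP in the gas phase; free energies are for ideal gases at 298.15 K, each species at 1 atm; the entropy term of a correction is minus that temperature times the change of entropy, so a loss of entropy gives it a plus sign. A correction of +16.3 kcal/mol leads from this step's reaction energy of -30.9 kcal/mol in electronic energy to -14.6 kcal/mol in free energy. By itself the entropy term is +13.5 kcal/mol: of two molecules' translation and rotation only one molecule's is left in the product; the rest of the correction, +2.8 kcal/mol, is zero-point energy and thermal enthalpy. Leaving the class aside and counting all 30,148 computed steps in which two molecules become one, none larger than 28 non-hydrogen atoms, the middle one of the corrections is +18.1 kcal/mol; four in five stay between +16.0 kcal/mol and +19.8 kcal/mol; for a similar step of a class not counted here the rule by the count of molecules says: add 18.1 kcal/mol to its electronic reaction energy; margin 2.1 kcal/mol. The margin is too narrow for some kinds of joining, though, whose correction is only about 15 kcal/mol. Taken by itself, this class has 48 counted steps with a median correction of +16.9 kcal/mol, and +16.1 kcal/mol to +17.4 kcal/mol holds four in five; this step's own correction lies inside that range. For a further step of the class: add 16.9 kcal/mol to its electronic reaction energy to obtain the one in free energy; margin 0.8 kcal/mol, that range's farthest reach from its median, which covers at least four in five of the counted steps; neither margin says how accurate a reaction energy is at this level: each measures the spread of the correction. Worked on this step, the rule by the count of molecules gives -12.8 kcal/mol; the calculation has -14.6 kcal/mol; the two lie 1.8 kcal/mol apart, inside the count's margin of 2.1 kcal/mol. The class's rule, worked likewise: -30.9 kcal/mol plus 16.9 kcal/mol gives -14.0 kcal/mol, and that lies 0.6 kcal/mol from the computed -14.6 kcal/mol, inside the class's margin of 0.8 kcal/mol; here the class's rule comes nearer.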